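`C[C:6](C)([S@+:8](c1ccncc1)[CH2-:1])[CH3:4]>>c1cc([S:8][CH3:1])ccn1.C[C:6](C)=[CH2:4]`

`C[C:6](C)([S@@+:8](c1cc(F)cc(F)c1)[CH2-:1])[CH3:4]>>Fc1cc(F)cc([S:8][CH3:1])c1.C[C:6](C)=[CH2:4]`

Taken from left to right as drawn, each of the two reactions is an alpha',beta elimination of a free sulfonium ylide over five centres, the ylide carbon taking the beta hydrogen, giving an alkene and a sulfide.

Both reactions share one reacting core: C6, the central carbon of a tert-butyl group, is bonded to S8, S8 to the methylene carbon C1, and C4, a methyl carbon of that tert-butyl group, bears H4. The left-hand side of each reaction is a single molecule, the ylide, with a formal positive charge on S8 and a formal negative charge on C1. The right-hand side consists of two neutral molecules: a sulfide, in which S8 links the ring to C1, now a methyl carbon, and the alkene, which holds C4, C6 and the two other methyl groups of C6. The right-hand side has the new bond H4-C1, and C4-C6 rises to a double bond; H4-C4 and C6-S8 are gone. The one group changed is the ring on S8: a 4-pyridyl ring in the 4-pyridyl member, a 3,5-difluorophenyl ring in the 3,5-difluorophenyl member. On the left-hand side the ring stands on S8, one end of the bond C6-S8; on the right-hand side it stands on S8 of the sulfide. The ring nitrogen of the 4-pyridyl member and the two fluorines of the 3,5-difluorophenyl member lie further off.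

Right-hand side less left-hand side, taken between the separate, relaxed molecules of the two sides: that is either member's reaction energy; the reaction energies compared are electronic ones, for the gas phase; structures are not part of the comparison: reactants and products are those optimised at B3LYP-D3(BJ)/def2-SVP for both levels; reaction energies are ranked with their signs, the more negative being the lower, and not ranked at 1.0 kcal/mol or less apart.

Taken at B3LYP-D3(BJ)/def2-SVP, the reaction energy is -34.6 kcal/mol in the 4-pyridyl member's case and -33.6 kcal/mol in the 3,5-difluorophenyl member's; with a difference of 1.0 kcal/mol no lower member is named.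

The 4-pyridyl member's reaction energy at B3LYP-D3(BJ)/def2-TZVP amounts to -33.3 kcal/mol, the 3,5-difluorophenyl member's to -32.2 kcal/mol; the two differ by 1.1 kcal/mol, with the 4-pyridyl member the lower.

The difference, the 3,5-difluorophenyl member's reaction energy less the 4-pyridyl member's, is itself a reaction energy: that of a formal exchange, the 3,5-difluorophenyl member's reaction run forwards and the 4-pyridyl member's run backwards.

The shifts from B3LYP-D3(BJ)/def2-SVP to B3LYP-D3(BJ)/def2-TZVP are +1.3 kcal/mol (the 4-pyridyl member) and +1.4 kcal/mol (the 3,5-difluorophenyl member); the difference reads +1.0 kcal/mol at B3LYP-D3(BJ)/def2-SVP and +1.1 kcal/mol at B3LYP-D3(BJ)/def2-TZVP and so changes by 0.1 kcal/mol.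

Within the class (45 counted pairs from 38 reactions), 0.4 kcal/mol is the median size of a difference's change, 1.4 kcal/mol that of a reaction energy's shift; in eight pairs out of ten the change is 0.8 kcal/mol or less; a lower member is named at B3LYP-D3(BJ)/def2-SVP in 33 pairs; at B3LYP-D3(BJ)/def2-TZVP that member stays lower in 28, gives way in none, and the call is too close in 5; the pairs counted for the class include this pair.

For one more pair from the class, carry the difference at B3LYP-D3(BJ)/def2-SVP over unchanged; eight times out of ten the difference at B3LYP-D3(BJ)/def2-TZVP lies within 0.8 kcal/mol of that; the ranking is kept in 28 of 33 ranked pairs; one reaction energy alone shifts by 1.4 kcal/mol in the median, at least double the 0.4 kcal/mol of a difference; whether either level is right in itself, these counts do not say.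

The rule, applied to this pair, misses by 0.1 kcal/mol, within the 0.8 kcal/mol allowed; no ranking can be given at B3LYP-D3(BJ)/def2-SVP; at B3LYP-D3(BJ)/def2-TZVP the 4-pyridyl member is the lower.

How often such an estimate holds was counted on some computed cases of the class; for further cases it may hold less often.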